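As drawn in `COC[C:9]1=[CH:6][CH2:7][S:1](=O)(=O)[C@H:5]1c1ccccc1>>COC/[C:9]([CH:6]=[CH2:7])=[CH:5]/c1ccccc1.O=[S:1]=O`, C5 carries a phenyl group and one hydrogen, C9 carries a methoxymethyl group, C6 carries one hydrogen and C7 is a methylene carbon. S1 is bonded to C5 and to C7 and bears two oxygen atoms, each drawn with a double bond to it. The reactant is a single ring of five atoms, four carbons and one sulfur, with one carbon-carbon double bond in it. That double bond joins C9 to C6, which places the methoxymethyl group on an alkene carbon directly bonded to C5, the carbon with the phenyl group. C5 is the one stereogenic centre of the reactant, its configuration specified in the drawing. In the reaction C7-S1 breaks and C5-S1 breaks, the ring opens, and the sulfur leaves with its two oxygens as sulfur dioxide, the second product. In the carbon chain that remains, C7-C6 rises to a double bond, C9-C5 rises to a double bond, and C6-C9 drops to a single bond. The organic product is an open-chain diene in which C7 is a terminal methylene, C5 is an alkene carbon with no stereocentre left at it, and the new C9-C5 double bond is drawn with a defined geometry. This reaction's class has a card (a summary in numbers, counted over reactions of one class), which rests on 36 reactions of our own computing; each is, as drawn, a cheletropic loss of sulfur dioxide from a 3-sulfolene to a diene; all of them start from a 2-methyl-3-sulfolene with a group at position 3, or a 2-phenyl-3-sulfolene with a group at position 3 or 4; of each the card counts the path that forms the new stereogenic double bond in the (E) form. A barrier counts from the minimum at the reactant end of the path; all energies are electronic, at ωB97M-V/def2-TZVP//B3LYP-D3(BJ)/def2-SVP in the gas phase. On the card the middle eight tenths of the barriers run from 29.6 kcal/mol to 38.4 kcal/mol, around a median of 36.9 kcal/mol. With each member left out in turn, the median of the others misses its barrier by 2.7 kcal/mol on the mean and comes within two kcal/mol for 53% of them. For this reaction the estimate, the median of the other members, is 36.9 kcal/mol. The barrier that the calculation finds for this reaction is 33.8 kcal/mol. Of the card's barriers eight in ten fill a range, and this one lies inside it. The estimate is 3.1 kcal/mol too high; this miss is about as large as the card's mean error, 2.7 kcal/mol. For the two breaking bonds the card keeps two counts: one of the shorter and one of the longer in each reaction; at the saddle point, the shorter breaking bond (C7-S1 here): between 2.13 Å and 2.29 Å in eight of ten of the card's reactions, 2.22 Å by the card's estimate, 2.24 Å in the calculation; the longer breaking bond (C5-S1 here): between 2.41 Å and 2.49 Å in eight of ten of the card's reactions, 2.44 Å by the card's estimate, 2.48 Å in the calculation.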